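How far can I get with this step from its two structures alone?

Begin with the groups on the reacting atoms, as they stand in `FC(F)(F)[C:6]([O:2][CH2:7][C:4](Oc1ccccc1)=[CH2:9])=[NH:3]>>FC(F)(F)[C:6](=[O:2])[NH:3][CH2:9][C:4](Oc1ccccc1)=[CH2:7]`. On the left, C6 carries a trifluoromethyl group and is bonded to two heteroatoms: to O2 by a single bond, and by a double bond to N3, which bears one hydrogen. O2 is bonded in turn to C7, a methylene carbon. C7 is bonded to C4, which carries a phenoxy group through the oxygen of that group and bears no hydrogen. C4 is joined by a double bond to C9, a terminal methylene carbon.

The step drawn here, read from left to right, is a [3,3]-sigmatropic rearrangement of an allylic imidate to an amide (the Overman type).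

The left-hand molecule is the imidate, with its three-carbon unit of C7, C4 and C9 attached through O2. The right-hand molecule is the amide. C6 is its carbonyl carbon and O2 its carbonyl oxygen. N3 is its nitrogen, bearing one hydrogen, and C9 is now a methylene carbon between N3 and C4, while C7 is the terminal methylene carbon.

Now compare the two sides bond by bond. On the product side N3-C9 is a new bond, and O2-C7 is gone. In the unit of O2, C6 and N3, C6-O2 rises to a double bond and N3-C6 drops to a single bond. In the three-carbon unit, C7-C4 rises to a double bond and C4-C9 drops to a single bond.

The energies are electronic, in the gas phase; a reaction energy is the difference between the reactant and the product, each at its lowest located minimum; the two levels differ in how the energy is computed, not in the structures: the geometries are those of B3LYP-D3(BJ)/def2-SVP.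

For this step the calculation gives a reaction energy of -20.3 kcal/mol at B3LYP-D3(BJ)/def2-SVP and of -19.8 kcal/mol at B3LYP-D3(BJ)/def2-TZVP: the reaction energy shifts by +0.5 kcal/mol.

Within the class, over 279 counted steps, the same change of level shifts the reaction energy by +1.6 kcal/mol in the median, by +0.6 kcal/mol to +2.5 kcal/mol in eight of ten; this step, one of those counted, lies under that span.

For a further step of this class, add 1.6 kcal/mol to its reaction energy at B3LYP-D3(BJ)/def2-SVP to estimate the one at B3LYP-D3(BJ)/def2-TZVP, give or take 1.0 kcal/mol, as far as that span reaches from the median; it is the shift's spread that the margin measures: how near either level comes to the true value is another matter.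

On this step: -20.3 kcal/mol plus 1.6 kcal/mol gives -18.7 kcal/mol; the value computed at B3LYP-D3(BJ)/def2-TZVP is -19.8 kcal/mol, 1.1 kcal/mol away, outside the margin.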